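What has to be made and broken to get from the left side to the right side of `O=[C:4]1[CH:6]=[CH:3][C@@:7]1(F)c1ccco1>>O=[C:4]=[CH:6]/[CH:3]=[C:7](\F)c1ccco1`?

The step drawn here, read from left to right, is an electrocyclic ring opening of a cyclobutenone to a vinylketene.

The bond that breaks is C4-C7, and no two atoms that stand apart in the reactant are joined in the product. The reactant holds a four-membered ring of carbon atoms. In that ring, C4 carries a doubly bonded oxygen, and C6 and C3 each carry one hydrogen and share a double bond. C7 carries a fluorine and a furan ring, attached through the furan carbon next to the furan oxygen, and it is drawn as a stereocentre. With C4-C7 broken, the ring is open, and the product is a chain running from the oxygen through C4, C6 and C3 to C7. C4-C6 rises to a double bond, which gives C4 a double bond on each side. C3-C7 rises to a double bond as well, and C6-C3 drops to a single bond. C7 is no stereocentre in the product, which is drawn with the fluorine on the same side of C3-C7 as C6 and the furan ring on the other side.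

The comparison is of electronic energies in the gas phase; one set of geometries, optimised at B3LYP-D3(BJ)/def2-SVP, serves both levels; reaction energies are differences between the minima at the two ends of the path. For this step the calculation gives a reaction energy of -14.9 kcal/mol at B3LYP-D3(BJ)/def2-SVP and of -8.6 kcal/mol at ωB97M-V/def2-TZVP, a shift of +6.3 kcal/mol. Within the class, over 127 counted steps, shifts run from +1.9 kcal/mol to +5.0 kcal/mol in eight cases of ten, with a median of +3.3 kcal/mol; this step is among those counted and lies over that span. Given a further step of the class, its reaction energy at B3LYP-D3(BJ)/def2-SVP plus 3.3 kcal/mol stands for the one at ωB97M-V/def2-TZVP, allowing 1.7 kcal/mol, that span's farthest reach from its median; it is the shift's spread that the margin measures: how near either level comes to the true value is another matter. Worked on this step, -14.9 kcal/mol plus 3.3 kcal/mol makes -11.6 kcal/mol, where ωB97M-V/def2-TZVP gives -8.6 kcal/mol, a gap of 3.0 kcal/mol, outside the margin.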